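`COC[CH2:8][CH2:5][O:9][C:6](SC)=[S:7]`

Start with what is drawn. C5 is a methylene carbon carrying the ester oxygen O9, and O9 leads on to C6, which bears the thiocarbonyl sulfur S7 and a methylthio group. Next door, C8 is a methylene carbon that holds H8 and a methoxymethyl group. The whole step is drawn as `COC[CH2:8][CH2:5][O:9][C:6](SC)=[S:7]>>COC[CH:8]=[CH2:5].CS[C:6](=[O:9])[SH:7]`.

As drawn, from left to right, this step is a Chugaev elimination.

H8-S7 forms, while H8-C8 and C5-O9 break. C8-C5 rises to a double bond and O9-C6 rises to a double bond, while C6-S7 drops to a single bond. At the transition state the reacting atoms form a ring of six atoms: H8, C8, C5, O9, C6 and S7.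

The forecaster pictured a concerted elimination with all three bond changes running in one move. The forecaster reasoned that the barrier would be set by stretching the carbon-oxygen and carbon-hydrogen bonds, partly repaid by the forming sulfur-hydrogen bond and the new carbonyl group. The forecaster judged that the methoxymethyl group and the methylthio group would matter little. It expected no special help and no special penalty from the reacting ring. For the overall energy, the forecaster reasoned that swapping a carbon-sulfur double bond for a stronger carbon-oxygen double bond would nearly offset the loss of the two sigma bonds. It reasoned that the alkene pi bond would be weaker than the lost carbon-hydrogen bond. The forecaster expected the step to end uphill of the reactant in electronic energy.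

Before any figure: barriers are counted from the reactant at its lowest located minimum; unless something else is named they are given in electronic energy, in the gas phase, at ωB97M-V/def2-TZVP//B3LYP-D3(BJ)/def2-SVP. The step has to clear a 47.3 kcal/mol barrier in electronic energy above the reactant at its lowest located minimum at ωB97M-V/def2-TZVP//B3LYP-D3(BJ)/def2-SVP in the gas phase. The blind forecast of 33.0 kcal/mol for the barrier in electronic energy above the reactant at its lowest located minimum at ωB97M-V/def2-TZVP//B3LYP-D3(BJ)/def2-SVP in the gas phase was 14.3 kcal/mol too low.

Zero-point energy is the vibrational energy a molecule keeps even at absolute zero. Going from electronic energy to electronic energy with zero-point energy at B3LYP-D3(BJ)/def2-SVP in the gas phase lowers the barrier, counted from the reactant at its lowest located minimum, by 4.8 kcal/mol. With that term counted, the step faces a 42.5 kcal/mol barrier in electronic energy with zero-point energy above the reactant at its lowest located minimum at ωB97M-V/def2-TZVP//B3LYP-D3(BJ)/def2-SVP in the gas phase. One term further on, the calculation has a 42.5 kcal/mol barrier in enthalpy above the reactant at its lowest located minimum at ωB97M-V/def2-TZVP//B3LYP-D3(BJ)/def2-SVP in the gas phase. The next term brings a 42.6 kcal/mol barrier in free energy (harmonic, 1 atm) above the reactant at its lowest located minimum at ωB97M-V/def2-TZVP//B3LYP-D3(BJ)/def2-SVP in the gas phase. Treating the low modes differently brings a 42.6 kcal/mol barrier in free energy (low modes after Grimme, 1 atm) above the reactant at its lowest located minimum at ωB97M-V/def2-TZVP//B3LYP-D3(BJ)/def2-SVP in the gas phase. Changing the standard state brings a 42.6 kcal/mol barrier in free energy (harmonic, 1 M) above the reactant at its lowest located minimum at ωB97M-V/def2-TZVP//B3LYP-D3(BJ)/def2-SVP in the gas phase and a 42.6 kcal/mol barrier in free energy (low modes after Grimme, 1 M) above the reactant at its lowest located minimum at ωB97M-V/def2-TZVP//B3LYP-D3(BJ)/def2-SVP in the gas phase.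

Back in electronic energy, the count can also start elsewhere, and that start gives a 47.3 kcal/mol barrier in electronic energy above the minimum at the reactant end of the path at ωB97M-V/def2-TZVP//B3LYP-D3(BJ)/def2-SVP in the gas phase.

Now to where the step leads. The step has a reaction energy of 15.0 kcal/mol in electronic energy between the separate, relaxed molecules of the two sides at ωB97M-V/def2-TZVP//B3LYP-D3(BJ)/def2-SVP in the gas phase. The blind forecast of 3.0 kcal/mol for the reaction energy in electronic energy between the separate, relaxed molecules of the two sides at ωB97M-V/def2-TZVP//B3LYP-D3(BJ)/def2-SVP in the gas phase was 12.0 kcal/mol too low. The path shows a reaction energy of 14.0 kcal/mol in electronic energy between the minima at the two ends of the path at ωB97M-V/def2-TZVP//B3LYP-D3(BJ)/def2-SVP in the gas phase. The same two minima show a reaction energy of 14.5 kcal/mol in electronic energy between the minima at the two ends of the path at B3LYP-D3(BJ)/def2-SVP in the gas phase.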